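Acetic acid, `C[C:2](O)=[O:7]`, carries a methyl group and a hydroxyl group on its carbonyl carbon C2, and C2 is joined to the carbonyl oxygen O7 by a double bond. O7 has no other neighbour. In the second reactant, `N[N:4](N)[CH3:8]`, the nitrogen N4 carries three groups: the methyl carbon C8 and two amino groups. N4 bears no hydrogen of its own, and C8 has N4 as its one neighbour besides three hydrogens. Both molecules are drawn neutral, and neither holds a ring. The step as drawn is `C[C:2](O)=[O:7].N[N:4](N)[CH3:8]>>C[C@@:2](O)([O:7][CH3:8])[N:4](N)N`. Steps of two public data sets, computed anew, with the same pattern of forming, breaking and order-changing bonds between the same elements make up its class.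

Two bonds form in this step. N4-C2 joins the substituted nitrogen to the carbonyl carbon, and C8-O7 joins the methyl carbon to the carbonyl oxygen. One bond breaks: C8-N4 is lost, and the methyl group leaves N4 for O7. C2-O7 drops to a single bond in the same step. The reacting atoms are thus C2, O7, C8 and N4, and at the saddle point they form a ring of four atoms. The methyl and hydroxyl groups on C2 and the two amino groups on N4 stand outside that ring, and their bonds stay as drawn. The three hydrogens of C8 stay on C8, and the hydroxyl hydrogen stays on its oxygen. In the product, C2 is a stereocentre with four different groups: methyl, hydroxyl, a methoxy group built from O7 and C8, and N4 with its two amino groups.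

The geometries come from B3LYP-D3(BJ)/def2-SVP; the barriers, electronic energies in the gas phase, count from the separated molecules. This step's barrier reads 73.7 kcal/mol at B3LYP/def2-SVP and 66.6 kcal/mol at B3LYP-D3(BJ)/def2-SVP, a move by -7.1 kcal/mol. That move has a median of -5.4 kcal/mol in its class (121 steps computed alike) and runs from -7.3 kcal/mol to -4.1 kcal/mol in eight of ten: this step lies inside that span. Add the class's median to a barrier at B3LYP/def2-SVP: in eight of ten or more of these steps the sum lay within 1.9 kcal/mol of the barrier at B3LYP-D3(BJ)/def2-SVP; on a next step of the class allow for as much. On this step itself 73.7 kcal/mol with the median added gives 68.3 kcal/mol, 1.7 kcal/mol from the 66.6 kcal/mol at B3LYP-D3(BJ)/def2-SVP: within that allowance; taken as it is, the barrier at B3LYP/def2-SVP misses that at B3LYP-D3(BJ)/def2-SVP by 7.1 kcal/mol; this step is itself among the 121 steps counted.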